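`C1C[C:4](=[CH2:9])[C:6]1=[CH2:3].FC(F)[CH:5]=[O:8]`

Each aldehyde carries one group on its carbonyl carbon C5, and that group is the only difference between the two reactions. In `O=CC(F)F` it is difluoromethyl; in `CC(=O)OCC=O` it is acetoxymethyl. The partner in both is `[CH2:3]=[C:6]1CC[C:4]1=[CH2:9]`, a four-membered ring with the methylene ends C3 and C9 on its ring carbons C6 and C4. Drawn with labels, the two reactions are `C1C[C:4](=[CH2:9])[C:6]1=[CH2:3].FC(F)[CH:5]=[O:8]>>FC(F)[C@@H:5]1[CH2:3][C:6]2=[C:4](CC2)[CH2:9][O:8]1` and `C1C[C:4](=[CH2:9])[C:6]1=[CH2:3].CC(=O)OC[CH:5]=[O:8]>>CC(=O)OC[C@@H:5]1[CH2:3][C:6]2=[C:4](CC2)[CH2:9][O:8]1`.

What must change in the bonds? Two bonds form, C3-C5 and C9-O8, and a ring of six atoms closes. C6-C4 rises to a double bond, while C3-C6, C4-C9 and C5-O8 each drop to a single bond. C5 gains a bond, and the varied group stands right on it.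

What should this group do to the barrier? The forecaster reasoned that the aldehyde would act as the electron-poor partner, and that anything pulling density from C5 would speed the cycloaddition. It reasoned that two fluorines on the carbon next to C5 would pull strongly and make C5 markedly more electrophilic. It reasoned that the ester of the acetoxymethyl group would pull only moderately through its extra carbon. It expected the difluoromethyl member to have the lower barrier and guessed how wide the gap would be.

Energies are given in electronic energy at ωB97M-V/def2-TZVP//B3LYP-D3(BJ)/def2-SVP in the gas phase and a barrier is counted from the separated molecules, unless something else is named. The blind forecast that the difluoromethyl member would have the lower barrier holds: the barrier in electronic energy above the separated molecules at ωB97M-V/def2-TZVP//B3LYP-D3(BJ)/def2-SVP in the gas phase for the acetoxymethyl member, 23.5 kcal/mol, is higher than that for the difluoromethyl member, 18.6 kcal/mol.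

How wide is the gap? In the calculation, the barrier in electronic energy above the separated molecules at ωB97M-V/def2-TZVP//B3LYP-D3(BJ)/def2-SVP in the gas phase of the difluoromethyl member lies 4.9 kcal/mol below that of the acetoxymethyl member. On that gap, the blind forecast of 3.0 kcal/mol for the gap by which the difluoromethyl member would lie below the other, both barriers taken in electronic energy above the separated molecules at ωB97M-V/def2-TZVP//B3LYP-D3(BJ)/def2-SVP in the gas phase, came out 1.9 kcal/mol too small, which counts as a hit.

Now the transition states, one bond at a time. The bond orders are of Wiberg's kind, in the IAO basis and the charges are IAO charges, at B3LYP-D3(BJ)/def2-SVP. The varied group stands on C5. The bond to ask about next is C3-C5, set beside C9-O8 in each member. C3-C5 is further along than C9-O8 at the transition state of the difluoromethyl member, and C3-C5 is further along than C9-O8 at the transition state of the acetoxymethyl member. The two members are about the same in the share of its change in bond order that C3-C5 has made, the share of its change in bond order that C9-O8 has made, the charge on C3, the charge on C9 and the charge on O8, all at the transition state.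

What charge sits on C5 itself? The charge on C5 at the transition state of the acetoxymethyl member, 0.16 e, is more positive than that at the transition state of the difluoromethyl member, 0.13 e.

Where on the path does the saddle point stand? The transition state is central in both members.

Where does the step end? The reaction energy in electronic energy between the separate, relaxed molecules of the two sides at ωB97M-V/def2-TZVP//B3LYP-D3(BJ)/def2-SVP in the gas phase for the difluoromethyl member, -30.3 kcal/mol, is lower than that for the acetoxymethyl member, -24.2 kcal/mol.

One further view of the two barriers remains. The barrier in electronic energy above the separated molecules at B3LYP-D3(BJ)/def2-SVP in the gas phase for the acetoxymethyl member, 16.9 kcal/mol, is higher than that for the difluoromethyl member, 12.5 kcal/mol.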